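`Brc1ccc(C[C:5][F:8])cc1.CC[SiH3:3]`

The bonds to be made are C5-Si3 and C5-H3, and the bond to be broken is Si3-H3. All three belong to one drawn reaction: `Brc1ccc(C[C:5][F:8])cc1.CC[SiH3:3]>>CC[SiH2:3][C@@H:5](Cc1ccc(Br)cc1)[F:8]`.

Read the left side the way you read a reagent list. The first reactant, `[F:8][C:5]Cc1ccc(Br)cc1`, is a benzene ring with a bromine on it and, para to that bromine, a methylene group. That methylene carbon is joined to C5. C5 is bonded to F8 and to the methylene carbon, and to nothing else. The second reactant, `CC[SiH3:3]`, is a small silane. Si3 carries an ethyl group and three hydrogens, and H3 is one of those three.

The right side is `CC[SiH2:3][C@H:5]([F:8])Cc1ccc(Br)cc1`. Here C5 carries Si3, the former H3, F8 and the methylene carbon, four different groups, so C5 is a stereocentre as drawn. Si3 keeps its ethyl group and its other two hydrogens. The ring and the bromine look the same on both sides of the arrow. Put plainly, Si3 and H3 start out joined to each other and finish up both joined to C5.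

The step drawn here, read from left to right, is an insertion of a singlet carbene into the Si-H bond of a hydrosilane.

What I want from the calculation is the place of the top of the climb, its height, and how far the bonds have come when they get there.

The setting, unless another is named: electronic energy, B3LYP-D3(BJ)/def2-SVP, the gas phase, with a barrier measured from the complex of the two partners. Charges are IAO charges and bond orders are Wiberg bond orders in the IAO basis.

Start at C5, with its distances to Si3 and the former H3, and keep an eye on Si3-H3 as well. 25% of the way along the stretch of the path in which the bonds change, the electronic energy at B3LYP-D3(BJ)/def2-SVP in the gas phase lies 1.1 kcal/mol above the complex of the two partners; C5-Si3 measures 2.61 Å (bond order 0.19), C5-H3 measures 2.07 Å (0.12), Si3-H3 measures 1.51 Å (0.82).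

Where does the transition state lie? The transition state lies at 36% of the stretch of the path in which the bonds change.

How high is the climb to it? The climb comes out as a barrier of 1.2 kcal/mol in electronic energy above the complex of the two partners at B3LYP-D3(BJ)/def2-SVP in the gas phase. Right beside it stands a barrier of 2.0 kcal/mol in electronic energy above the complex of the two partners at ωB97M-V/def2-TZVP//B3LYP-D3(BJ)/def2-SVP in the gas phase.

How far have the three bonds come at the top? At the transition state the three forming and breaking bonds stand, on average, at 19% of their change in bond order; under 40% counts as early and over 60% as late, so it is early; the per cent of the stretch measures something else, the place on the way.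

The path has a single stage.

The next bond to look at is Si3-H3, the one that has to break, along with C5-Si3 and C5-H3 on the carbon that receives both atoms. 50% of the way along the stretch of the path in which the bonds change, the electronic energy at B3LYP-D3(BJ)/def2-SVP in the gas phase lies 0.6 kcal/mol above the complex of the two partners; C5-Si3 measures 2.35 Å (bond order 0.35), C5-H3 measures 1.77 Å (0.28), Si3-H3 measures 1.55 Å (0.65).

The point at 50% of that stretch is not the path's end: its energy stands 78.9 kcal/mol above the minimum at the product end of the path. The step comes with a reaction energy of -78.3 kcal/mol in electronic energy between the minima at the two ends of the path at B3LYP-D3(BJ)/def2-SVP in the gas phase.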